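Question: for the reaction `C[NH:1][C:6]#N.NC[N:8]=[CH2:7]>>C[NH:1][CH2:7][N:8](CN)[C:6]#N`, describe from the structures which bonds change, then follow the path and state where the transition state lies and how high the barrier is.

Answer. Start with what sits on the reacting atoms. In `C[NH:1][C:6]#N` the nitrogen N1 carries a methyl group, one hydrogen and the carbon C6, and C6 is the carbon of a cyano group. In `NC[N:8]=[CH2:7]` the methylene carbon C7 is doubly bonded to N8, and N8 carries an aminomethyl group. In the product `C[NH:1][CH2:7][N:8](CN)[C:6]#N` the carbon C7 is a methylene link between N1 and N8, and the cyano group now stands on N8, while N1 keeps its methyl group and its hydrogen.

Comparing the two sides gives the list of changes. C7-N1 forms. N8-C6 forms. N1-C6 breaks. C7-N8 drops to a single bond. The cyano group therefore moves from one nitrogen to the other, and the methylamino part ends on the methylene carbon. The four atoms N1, C6, N8 and C7 are joined in a cycle by these four bonds, and at the transition state the reacting atoms form a ring of four atoms.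

Three questions are open. Where on the path does the transition state lie? Which of N8-C6 and N1-C6 has come further there? How high is the barrier?

Two conventions are needed for the walk along the path. For the energies, the level is B3LYP-D3(BJ)/def2-SVP in the gas phase and the energies are given in electronic energy, unless something else is named; a barrier is counted from the complex of the two partners. For the bonds, charges are IAO charges and bond orders are Wiberg bond orders in the IAO basis.

Look at the reactant end of the stretch, and there at the two contacts across the ring and at the bond that holds the cyano group on N1. The calculation finds that at 3% of the stretch of the path in which the bonds change the electronic energy at B3LYP-D3(BJ)/def2-SVP in the gas phase is 24.5 kcal/mol above the complex of the two partners, with C7-N1 at 2.50 Å (bond order 0.03), N8-C6 at 2.25 Å (0.08), N1-C6 at 1.36 Å (1.13).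

Next, go on to the top of the profile and read the same three bonds again, in the same order, along with the energy. In the computed path, at 42% of that stretch the energy is 51.4 kcal/mol, with C7-N1 at 2.03 Å (bond order 0.44), N8-C6 at 1.64 Å (0.63), N1-C6 at 1.48 Å (0.88). This point is the saddle point itself: the transition state comes at 42% of the stretch of the path in which the bonds change. As to its character, judged by how far the bond changes have come, the transition state is central.

Now the comparison of the bond that takes up the cyano carbon with the bond that releases it. By the computed bond orders, at the transition state, N1-C6 is less advanced than N8-C6. The places at which each bond passes the midpoint of its own change can be given one by one: N8-C6 reaches half of its change at 40% of the stretch of the path in which the bonds change, C7-N1 reaches half of its change at 46% of that stretch, and N1-C6 reaches half of its change at 63% of that stretch. Do these changes fall into separate phases? Here along the path the bonds change in one stage.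

What remains is the height of the barrier. The energy at the saddle point corresponds to a barrier in electronic energy above the complex of the two partners at B3LYP-D3(BJ)/def2-SVP in the gas phase that comes to 51.4 kcal/mol. A single-point energy on the same geometries yields a barrier in electronic energy above the complex of the two partners at ωB97M-V/def2-TZVP//B3LYP-D3(BJ)/def2-SVP in the gas phase that comes to 55.4 kcal/mol.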